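`FC(F)(F)[C:1]#[N+:4][O-:8].COB(OC)[C:7]#[CH:9]>>COB(OC)[c:7]1[c:1](C(F)(F)F)[n:4][o:8][cH:9]1`

`FC(F)(F)[C:1]#[N+:4][O-:8].COC[C:7]#[CH:9]>>COC[c:7]1[c:1](C(F)(F)F)[n:4][o:8][cH:9]1`

Each of the two reactions drawn here, read from left to right, is a 1,3-dipolar cycloaddition of a nitrile oxide to an alkyne.

The same molecule stands on the left in the dimethoxyboryl member and in the methoxymethyl member: trifluoroacetonitrile oxide, a chain of C1, N4 and O8 with a trifluoromethyl group on C1, a formal positive charge on N4 and a formal negative charge on O8. Its partner in each member is a terminal alkyne, with a triple bond C7-C9 and a hydrogen on C9. In both reactions two bonds form, C1-C7 and O8-C9, and no bond is drawn as breaking. The triple bonds C1-N4 and C7-C9 of the reactants become bonds of a new ring, which also holds N4-O8. The one group that is changed sits on C7, an atom that gains a bond. In the dimethoxyboryl member, C7 carries a boron atom bearing two methoxy groups. In the methoxymethyl member, C7 carries a methylene carbon bonded to the oxygen of a methoxy group. Each product is an isoxazole, a ring of five atoms running C1, N4, O8, C9, C7, with the trifluoromethyl group on C1 and the hydrogen on C9.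

Every barrier below is an electronic energy in the gas phase; which barrier is the lower is said only for gaps over 1.0 kcal/mol; both levels use one set of geometries, optimised at B3LYP-D3(BJ)/def2-SVP; both members' barriers are counted from the separated molecules. At B3LYP/def2-SVP the barrier is 12.4 kcal/mol for the dimethoxyboryl member and 13.5 kcal/mol for the methoxymethyl member: the two lie 1.1 kcal/mol apart, and the dimethoxyboryl member has the lower barrier. At B3LYP-D3(BJ)/def2-SVP, the dimethoxyboryl member has a barrier of 5.3 kcal/mol and the methoxymethyl member one of 7.7 kcal/mol; between the two lies a gap of 2.4 kcal/mol, the dimethoxyboryl member being the lower. The barriers move by -7.1 kcal/mol for the dimethoxyboryl member and by -5.8 kcal/mol for the methoxymethyl member between B3LYP/def2-SVP and B3LYP-D3(BJ)/def2-SVP; the gap between the two, counted as the methoxymethyl member's barrier less the dimethoxyboryl member's, changes from +1.1 kcal/mol to +2.4 kcal/mol, by 1.3 kcal/mol. For the 182 pairs counted in this class, which 139 reactions make up, a gap moves by 0.5 kcal/mol in the median where a barrier moves by 6.2 kcal/mol (sizes alone), and by 1.0 kcal/mol or less in eight pairs of ten; 102 of the pairs have a gap that is called at B3LYP/def2-SVP: at B3LYP-D3(BJ)/def2-SVP the order is kept in 87 of these, turned round in none and too close to call in 15; this pair is one of those counted. With a further pair of the class in view, what the gap is at B3LYP/def2-SVP serves as the estimate at B3LYP-D3(BJ)/def2-SVP, and eight of ten stay within 1.0 kcal/mol of that; the barriers themselves move at least twice as far: 6.2 kcal/mol in the median against 0.5 kcal/mol; these numbers leave aside how near either level comes to the truth. Here the gap moves by 1.3 kcal/mol, which is beyond the allowance of 1.0 kcal/mol; the dimethoxyboryl member has the lower barrier at B3LYP/def2-SVP and at B3LYP-D3(BJ)/def2-SVP alike: the order holds.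

How often such an estimate holds was counted on some computed cases of the class; for further cases it may hold less often.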